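Student: When these two molecules react, what happens bond by bond along the path, and how high is the climb?

Tutor: Let us begin at the reactant end, with both molecules still as drawn. One partner is `C/[CH:3]=[O+:7]/[O-:6]`. In it C3 carries a methyl group and a hydrogen and is double-bonded to O7, which bears the positive formal charge; O7 is bonded to O6, the terminal oxygen with the negative formal charge. The other partner is `N[C:8](=O)[CH3:5]`. Its carbonyl carbon C8 holds an amino group, the carbonyl oxygen and the methyl carbon C5. The product is `C[CH:3]([O:7][O:6][C:8](N)=O)[CH3:5]`.

Compare the two sides and you can read off what must happen. C8-O6 forms, which ties the terminal oxygen to the carbonyl carbon. C3-C5 forms, which puts the methyl carbon on C3. C5-C8 breaks, and with that the methyl group leaves the carbon it started on. C3-O7 drops to a single bond. The link between O7 and O6 stays in place, so the product keeps a chain of two oxygens between C3 and C8.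

That leaves several questions. How long are the three bonds at the start of the stretch in which they change, and what has the energy reached there? Where on that stretch does the transition state lie? Which of the two new bonds has come further at that point? How high is the barrier?

Two conventions come ahead of any number. For the energies, the level is B3LYP-D3(BJ)/def2-SVP in the gas phase and the energies are given in electronic energy, unless something else is named; a barrier is counted from the complex of the two partners. For the bonds, bond orders are Wiberg bond orders in the IAO basis.

Now look at the start of the stretch, and keep your eye on the gap between O6 and C8, the gap between C5 and C3, and the methyl bond to C8. There, 2% into the stretch of the path in which the bonds change, the electronic energy at B3LYP-D3(BJ)/def2-SVP in the gas phase stands at 20.0 kcal/mol above the complex of the two partners; C8-O6 is 2.18 Å long (bond order 0.11), C3-C5 is 2.61 Å long (0.02), C5-C8 is 1.54 Å long (0.96).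

The next thing to ask about is the top of the path. In the calculation, the transition state comes at 52% of the stretch of the path in which the bonds change, and judged by how far the bond changes have come, the transition state is central. As for the two new bonds, C8-O6 is further along than C3-C5 at the transition state. On the course as a whole, the path has a single stage.

Go on past the top and look at the same three distances again, above all at where the methyl carbon C5 now stands between C8 and C3. At this place, 74% into the stretch of the path in which the bonds change, the electronic energy at B3LYP-D3(BJ)/def2-SVP in the gas phase stands at 36.4 kcal/mol above the complex of the two partners; C8-O6 is 1.57 Å long (bond order 0.76), C3-C5 is 2.01 Å long (0.74), C5-C8 is 2.17 Å long (0.17).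

What remains is the height of the climb. For the path itself the computed result is a barrier in electronic energy above the complex of the two partners at B3LYP-D3(BJ)/def2-SVP in the gas phase that comes to 52.8 kcal/mol. An energy evaluation on the same geometries yields a barrier in electronic energy above the complex of the two partners at ωB97M-V/def2-TZVP//B3LYP-D3(BJ)/def2-SVP in the gas phase that comes to 51.9 kcal/mol.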